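`N=[C:5]=[CH2:1].C[N:2](N)[C:7]#N`

My question: how high is the barrier of this step, and how far does the number differ from level to level?

Start with the ring of four atoms in which the bonds change, the ring that C1, C5, N2 and C7 make at the saddle point of `N=[C:5]=[CH2:1].C[N:2](N)[C:7]#N>>[H]/N=[C:5](/[CH2:1][C:7]#N)[N:2](C)N`.

Read the two molecules on the left. In `[CH2:1]=[C:5]=N` the methylene end C1 is double-bonded to C5, and C5 is double-bonded to a nitrogen. In `C[N:2](N)[C:7]#N` N2 carries a methyl group, an amino group and the cyano group, which is attached through C7. On the right, in `[H]/N=[C:5](/[CH2:1][C:7]#N)[N:2](C)N`, the cyano group stands on C1 and N2 stands on C5. C1-C7 forms and N2-C5 forms; N2-C7 breaks, and C1-C5 drops to a single bond.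

The saddle point and the minima on both sides were optimised at B3LYP-D3(BJ)/def2-SVP. Every other level is a single point on those geometries. That leaves two open questions. How high is the barrier at the level of the optimisation? And what does each of the other levels give on the same structures?

All the energies here share one convention: barriers are counted from the separated molecules; unless something else is named they are given in electronic energy, in the gas phase, at B3LYP-D3(BJ)/def2-SVP. For this saddle point the calculation gives a barrier of 41.4 kcal/mol in electronic energy above the separated molecules at B3LYP-D3(BJ)/def2-SVP in the gas phase.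

Now the single points, one at a time. The first yields a barrier of 47.4 kcal/mol in electronic energy above the separated molecules at B3LYP/def2-SVP//B3LYP-D3(BJ)/def2-SVP in the gas phase. Next comes a barrier of 47.6 kcal/mol in electronic energy above the separated molecules at M06-2X/def2-TZVP//B3LYP-D3(BJ)/def2-SVP in the gas phase. The third yields a barrier of 46.0 kcal/mol in electronic energy above the separated molecules at ωB97M-V/def2-TZVP//B3LYP-D3(BJ)/def2-SVP in the gas phase.

Each of these can now be set beside the geometry's own level, in the same order. Start with the dispersion term: at B3LYP-D3(BJ)/def2-SVP, in electronic energy, the D3(BJ) dispersion term lowers the barrier, counted from the separated molecules, by 5.9 kcal/mol. For the second single point, in electronic energy in the gas phase, the change from B3LYP-D3(BJ)/def2-SVP to M06-2X/def2-TZVP//B3LYP-D3(BJ)/def2-SVP raises the barrier, counted from the separated molecules, by 6.2 kcal/mol. And for the third, in electronic energy in the gas phase, the change from B3LYP-D3(BJ)/def2-SVP to ωB97M-V/def2-TZVP//B3LYP-D3(BJ)/def2-SVP raises the barrier, counted from the separated molecules, by 4.6 kcal/mol.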